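The reacting atoms in `FC(F)(F)c1cccc(CC[S@H+:9][SiH2-:5])c1>>FC(F)(F)c1cccc(CC[S:9][SiH3:5])c1` are S9, H9 and Si5. As drawn, from left to right, this step is a shift of a hydrogen from sulfur to silicon in the Lewis adduct of a silylene with a single thiol molecule, the second half of the insertion into the S-H bond, computed in the gas phase. The reactant is a single molecule with two formal charges on neighbouring atoms: positive on S9 and negative on Si5. S9 bears three substituents: H9, Si5 and a chain of two methylene groups. Si5 bears S9 and two hydrogens, neither of which is labelled as reacting. The chain links S9 to a six-membered aromatic ring, and this ring carries a trifluoromethyl group meta to the chain. H9 is the one atom that changes its partner: the S9-H9 bond breaks and the Si5-H9 bond forms. What is new in the product `FC(F)(F)c1cccc(CC[S:9][SiH3:5])c1` is a silyl group with three hydrogens on Si5, attached to a sulfur that is now a neutral thioether centre bearing the chain and Si5, and the formal charges of the reactant are gone. On geometries from B3LYP-D3(BJ)/def2-SVP throughout: electronic energies in the gas phase, with barriers from the reactant at its lowest located minimum. This step's barrier is 17.0 kcal/mol at B3LYP-D3(BJ)/def2-SVP and 20.7 kcal/mol at ωB97M-V/def2-TZVP: it moves by +3.7 kcal/mol. Computed alike, 141 steps of its class show a median move of +3.7 kcal/mol; the middle eight tenths reach from +2.9 kcal/mol to +4.8 kcal/mol: this step lies inside that span. On a next step computed alike the B3LYP-D3(BJ)/def2-SVP barrier and the class's median together estimate the barrier that ωB97M-V/def2-TZVP would give, allowance 1.1 kcal/mol: among the steps counted the allowance covered eight of ten or more. Taken as it is, this step's barrier at B3LYP-D3(BJ)/def2-SVP misses the one at ωB97M-V/def2-TZVP by 3.7 kcal/mol; the class's median added gives a sum of 20.7 kcal/mol, 0.0 kcal/mol away: within the allowance. The 141 steps counted include this step.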